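Start with what you can read off the drawing: `CO[c:6]1[cH:4][cH:7]oc(=O)[cH:2]1.C[C:9]#[C:1]C=O>>CO[C:6]1=[CH:4][C@H:7]2OC(=O)[C@@H:2]1[C:9](C)=[C:1]2C=O`. Take the ring of the first molecule. The methoxy group sits on C6, and C2 lies between C6 and the carbonyl carbon of the ring. C7 is bonded to C4 and to the ring oxygen. Now the triple bond of the second molecule: C9 carries a methyl group, and C1 carries the aldehyde group.

As drawn, from left to right, this step is a Diels-Alder reaction of a 2-pyrone with an alkyne.

Which bonds have to change? C2-C9 and C7-C1 are the two new bonds, C6-C4 rises to a double bond, C2-C6 and C4-C7 drop to single bonds, and the C9-C1 triple bond drops to a double bond.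

What might you foresee from the structures alone? The forecaster reasoned that the methoxy group on C6 would push electron density onto C2. It reasoned that the aldehyde group on C1 would make C9 the most electrophilic site of the triple bond. The forecaster thought the ring would give up less stabilization than a true arene, and it reasoned that this would keep the barrier in check. The forecaster argued that trading two pi bonds for two new sigma bonds would be strongly exothermic in itself. It expected the lost stabilization of the ring and some cost in the bridged framework to pay back part of that. The forecaster expected a downhill step on balance.

So how high is the climb? What follows is electronic energy at ωB97M-V/def2-TZVP on geometries from B3LYP-D3(BJ)/def2-SVP in the gas phase wherever nothing else is named, with each barrier counted from the separated molecules. The calculation gives a 23.9 kcal/mol barrier in electronic energy above the separated molecules at ωB97M-V/def2-TZVP//B3LYP-D3(BJ)/def2-SVP in the gas phase. The blind forecast of 22.0 kcal/mol for the barrier in electronic energy above the separated molecules at ωB97M-V/def2-TZVP//B3LYP-D3(BJ)/def2-SVP in the gas phase was 1.9 kcal/mol too low, which counts as a hit.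

Does that number depend on the method you choose? Here are the levels side by side. The barrier in electronic energy above the separated molecules in the gas phase, always with the saddle point and the minima on both sides as optimised at B3LYP-D3(BJ)/def2-SVP, comes to 19.2 kcal/mol at B3LYP-D3(BJ)/def2-SVP, 22.2 kcal/mol at B3LYP-D3(BJ)/def2-TZVP, 22.5 kcal/mol at M06-2X/6-311+G(d,p) and 23.9 kcal/mol at ωB97M-V/def2-TZVP.

Now measure from the level of the geometries themselves. Going from B3LYP-D3(BJ)/def2-SVP to B3LYP-D3(BJ)/def2-TZVP//B3LYP-D3(BJ)/def2-SVP, in electronic energy in the gas phase, raises the barrier, counted from the separated molecules, by 3.0 kcal/mol. Next, you can step to another functional and basis set. Going from B3LYP-D3(BJ)/def2-SVP to M06-2X/6-311+G(d,p)//B3LYP-D3(BJ)/def2-SVP, in electronic energy in the gas phase, raises the barrier, counted from the separated molecules, by 3.3 kcal/mol.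

What about a continuum around the molecules? Take the first model. Going from the gas phase to a conductor-like polarizable continuum model of acetonitrile at B3LYP-D3(BJ)/def2-SVP, in electronic energy, raises the barrier, counted from the separated molecules, by 1.2 kcal/mol. A second model of the same solvent comes next. Going from the gas phase to the SMD (solvation model based on density) continuum model of acetonitrile at B3LYP-D3(BJ)/def2-SVP, in electronic energy, moves the barrier, counted from the separated molecules, by 1.0 kcal/mol, which counts as about the same. Then you change the solvent. Going from the gas phase to a conductor-like polarizable continuum model of toluene at B3LYP-D3(BJ)/def2-SVP, in electronic energy, moves the barrier, counted from the separated molecules, by 0.6 kcal/mol, which counts as about the same.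

Where does the step lead?

The step shows a -30.1 kcal/mol reaction energy in electronic energy between the minima at the two ends of the path at B3LYP-D3(BJ)/def2-SVP in the gas phase. The path ends at a -34.9 kcal/mol reaction energy in electronic energy between the minima at the two ends of the path at ωB97M-V/def2-TZVP//B3LYP-D3(BJ)/def2-SVP in the gas phase. The two sides have a -40.5 kcal/mol reaction energy in electronic energy between the separate, relaxed molecules of the two sides at ωB97M-V/def2-TZVP//B3LYP-D3(BJ)/def2-SVP in the gas phase. The blind forecast of -26.0 kcal/mol for the reaction energy in electronic energy between the separate, relaxed molecules of the two sides at ωB97M-V/def2-TZVP//B3LYP-D3(BJ)/def2-SVP in the gas phase was 14.5 kcal/mol too high.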